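An ester group and a trifluoromethyl group sit on the two ends of the carbon-carbon triple bond in the reaction `[CH:8]#[N+:6][NH-:4].COC(=O)[C:3]#[C:7]C(F)(F)F>>COC(=O)[c:3]1[cH:8][n:6][nH:4][c:7]1C(F)(F)F`. The step drawn here, read from left to right, is a 1,3-dipolar cycloaddition of a nitrile imine to an alkyne. The alkyne is `COC(=O)[C:3]#[C:7]C(F)(F)F`: C3 carries the methyl ester through its carbonyl carbon, C7 carries the trifluoromethyl group, and neither alkyne carbon bears a hydrogen. The nitrile imine, `[CH:8]#[N+:6][NH-:4]`, has hydrogen as its only substituent: one hydrogen stands on C8, one stands on N4, and N6, between them, bears none. In this drawing, C8 is joined to N6 by a triple bond and N6 to N4 by a single bond, with a positive formal charge on N6 and a negative formal charge on N4. The chain C8, N6, N4 thus has a carbon at one end and a nitrogen at the other, and each end meets one alkyne carbon. Two bonds form. C8-C3 joins the hydrogen-bearing carbon of the chain to the alkyne carbon with the ester group, and N4-C7 joins the hydrogen-bearing nitrogen to the alkyne carbon with the trifluoromethyl group. No bond breaks as drawn. The triple bond C3-C7 of the alkyne appears as a double bond in the product, and C8-N6 likewise passes from a triple bond to a double bond in the drawing, while N6-N4 is drawn as a single bond on both sides. The product, `COC(=O)[c:3]1[cH:8][n:6][nH:4][c:7]1C(F)(F)F`, is a neutral five-membered ring that runs C3, C8, N6, N4, C7 and back to C3, and it carries no formal charges. Every substituent stays on its atom: the ester group on C3, the trifluoromethyl group on C7, a hydrogen on C8 and a hydrogen on N4. The ester group and the trifluoromethyl group therefore stand on neighbouring ring atoms, and N6 remains the one ring atom with no substituent besides C3 and C7 bearing carbon groups. At the saddle point the reacting atoms C3, C7, C8, N6 and N4 form a ring of five atoms. A bond's progress is the share made of its change in Wiberg bond order from end to end of the path; the energies, electronic, in the gas phase, at B3LYP-D3(BJ)/def2-SVP, count from the complex of the two partners. This step's barrier is 5.1 kcal/mol and its reaction energy -113.9 kcal/mol. The saddle point in numbers: C8-C3 2.45 Å (bond order 0.18) and N4-C7 2.28 Å (bond order 0.22). At the saddle point the two forming bonds have come 15% of their way on the mean; its class, 149 steps computed alike, has a median of 15%, with eight of ten from 13% to 17%: this step lies inside that span. Of these steps the half with a reaction energy of -107.9 kcal/mol or under has its saddle points at a median of 14%, the other half at 16%: 2 points apart, the more downhill half the less far along, but step by step the tie is weak (a correlation of +0.44 between reaction energy and progress; under +0.50): in this class the two halves do not part clearly; this step is of the more downhill half. Its class beside two others computed alike, in the order of their median reaction energies; each gives that median and the median of how far the bonds have come at the saddle points: this step's class, 149 steps: -107.9 kcal/mol, 15%; a 1,3-dipolar cycloaddition of an azide to an alkene, 434 steps: -21.0 kcal/mol, 35%; a [1,5]-sigmatropic hydrogen shift, 508 steps: -3.4 kcal/mol, 49%. Eight of ten or more of the steps of this step's class keep within 2 points of its median; allow for as much on a next step of the class.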